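How high is the barrier this ring has to climb before it changes shape? Start with the drawing, a thiourea-like compound: `c1(N)ncc(N/C(=[N:2]/[C@@H:3]2[CH2:7][CH2:6][C@H:5]([C:4](C)(C)C)[CH2:8][CH2:1]2)S)cc1` The moving part is the saturated carbon ring C5-C6-C7-C3-C1-C8. A tert-butyl group hangs from C5 through C4, and across the ring C3 carries N2. That nitrogen is double-bonded to a carbon bearing a sulfur and an amino nitrogen, which in turn joins an aminopyridine ring. No bond forms or breaks: this is a cyclohexane ring passing out of its chair. The chair is the one in which C4 on C5 is equatorial and N2 on C3 is axial. A chair with an axial group need not be the lower of the ring's two chairs. OrbMol v2 (a neural network potential) provided both geometries and energies.

The forecaster looked at the imine-like N2 and reasoned that its substituent could point away from the ring, keeping the axial penalty modest while still adding a little strain to the start. The forecaster then took the unsubstituted ring as a yardstick for both the barrier and the end state. The cis arrangement seemed helpful to the forecaster, as a twist-boat could place both C4 and N2 in roughly equatorial positions and remove the axial contacts at C3, leaving the end state somewhat below the parent value. The forecaster judged that the barrier would fall by less than the end state, as the transition region still needed eclipsing along part of the ring. If the flattening came away from C5, the forecaster reasoned, the tert-butyl group would stay put as a bystander. The forecaster pictured the distant arm and the aminopyridine simply swinging along, with no hydrogen bond to the ring atoms to stabilise either form. The forecaster therefore settled on a barrier just under the parent value.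

Now the calculation. The two minima are a chair and a boat-like form. Barriers count from the first minimum, in gas-phase electronic energy, where nothing else is named. The path from the chair involves a climb of 9.8 kcal/mol in electronic energy to the saddle point. The path was traced from one starting conformer. The guess for the barrier in electronic energy, 10.0 kcal/mol, proved 0.2 kcal/mol too high. The thermal treatment gives 11.2 kcal/mol as the free energy of activation at 298 K (Grimme's treatment of low modes).

The step ends 7.1 kcal/mol above its start in electronic energy. For the end minus the start in electronic energy the forecast stood at 4.5 kcal/mol, 2.6 kcal/mol too low. In free energy at 298 K, the end minus the start is 8.0 kcal/mol. The boat-like form has a barrier of 2.7 kcal/mol in electronic energy for the way back. The potential imitates ωB97M-V in def2-TZVPD. The total pucker of the ring goes from 0.58 Å in the chair to 0.58 Å at the top of the barrier and to 0.71 Å in the boat-like form. Other ways out of this chair, and the other chair, were not computed.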